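Here is the step as drawn; read it from the groups inward: `O=[C:4]=[C:5](Cl)/[CH:8]=[CH:1]\[CH:6]=[CH2:3]>>O=[C:4]1[CH2:3][CH:6]=[CH:1][CH:8]=[C:5]1Cl`. What sits on the atoms that react? C4 carries the oxygen and forms the ketene unit with C5. C5 carries the chlorine. At the other end stands C3, a methylene end with two hydrogens, and between C5 and C3 you find C8, C1 and C6, each with one hydrogen.

What is the backbone? Read it from the oxygen: C4, C5, C8, C1, C6, C3, six carbons in an open chain, with double bonds at C4-C5, C8-C1 and C6-C3. Now look at the right-hand side. C4 is joined to C3 there, so the two ends of the chain meet and a six-membered ring closes.

Does anything leave? No: the oxygen stays on C4, the chlorine stays on C5, and every hydrogen stays on its carbon. Does any bond break outright? No again: each carbon keeps the neighbours it had, and the ends of the chain acquire one new neighbour each.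

So where do the double bonds go? Count the carbon-carbon double bonds: the open chain has three, the ring has two, and the new bond C4-C3 stands for the third. In the ring as drawn, C4 is a ketone carbon flanked by C3 and C5, the double bonds lie at C5-C8 and C1-C6, and C3 remains a methylene, now between C4 and C6.

How high is the barrier to this closure?

No structure was relaxed in a solvent: each number there rests on single points at the gas-phase geometries and is set against the gas phase; energies are electronic, at B3LYP-D3(BJ)/def2-SVP, the barrier counted from the minimum at the reactant end of the path; 0.5 kcal/mol or less counts as about the same.

For the closure of the ring, the calculation finds a barrier of 3.5 kcal/mol in the gas phase.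

With the conductor-like model, acetonitrile lowers the barrier by 1.0 kcal/mol; toluene lowers it by 0.5 kcal/mol: the second counts as about the same as in the gas phase.

With SMD, acetonitrile lowers the barrier by 1.4 kcal/mol; toluene lowers it by 0.8 kcal/mol.

Which of the two continuum models is used, the conductor-like one or SMD, moves the barrier by no more than 0.5 kcal/mol for either solvent.

Charges are IAO charges.

The labelled atoms are the backbone carbons C4, C5, C8, C1, C6 and C3 as drawn: C4-C3 forms, C4-C5 drops to a single bond, C5-C8 rises to a double bond, C8-C1 drops to a single bond, C1-C6 rises to a double bond and C6-C3 drops to a single bond.

Signs aside, the labelled atoms bear 0.11 e less charge at the transition state than at the reactant end of the path.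

Take 100 steps computed alike whose labelled atoms bear over 0.10 e less charge, signs aside, at the transition state: acetonitrile in the conductor-like model lowers the barrier in 31 of them, leaves it about the same in 36 and raises it in 33; this step is among the 31 with the lower barrier; in SMD acetonitrile lowers this step's barrier.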